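How high is the barrier of `O=[N+]([O-])c1ccc(/[CH:4]=[CH:1]\[O:5][CH2:7][C:8]#[CH:6])cc1>>O=[N+]([O-])c1ccc([C@H:4]([CH:6]=[C:8]=[CH2:7])[CH:1]=[O:5])cc1`, and what margin do I keep on a further reaction of its class?

Begin with the ring of six reacting atoms at the saddle point: in order around it stand C4, C1, O5, C7, C8 and C6. The step drawn here, read from left to right, is a propargyl Claisen-type [3,3]-sigmatropic rearrangement to an allene.

Let us take the reactant slowly, one atom at a time. It is an ether, and O5 is its oxygen, with a carbon chain on each side. On one side stands C1, which bears one hydrogen and is doubly bonded to C4. C4 bears one hydrogen and a benzene ring, and that ring carries a nitro group in the para position. As drawn, the benzene ring and O5 are cis across the C4-C1 double bond. On the other side of O5 stands C7, a methylene carbon, joined by a single bond to C8. C8 is triply bonded to C6, a terminal carbon with one hydrogen. Neither the benzene ring nor the nitro group holds a reacting atom.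

Now the changes. One bond forms and one breaks: C4-C6 forms, joining the two ends of the six-atom chain, and O5-C7 breaks, parting the methylene carbon from the oxygen. Four further bonds change their order. C1-O5 rises to a double bond, and C4-C1 drops to a single bond. C7-C8 rises to a double bond, and C8-C6, a triple bond in the reactant, is drawn as a double bond in the product. No hydrogen changes its carbon.

What is new in the product, `[CH2:7]=[C:8]=[CH:6][C@H:4]([CH:1]=[O:5])c1ccc([N+](=O)[O-])cc1`, is an aldehyde group at C1 and an allene with C8 at its centre. C4 now bears four different groups and is a stereocentre, drawn as one enantiomer.

In this class one molecule passes through the saddle point; level, geometries and harmonic frequencies: B3LYP-D3(BJ)/def2-SVP; an ideal gas, 298.15 K, 1 atm; barriers count from the reactant at its lowest located minimum. Added here are the changes in zero-point energy and thermal enthalpy and the entropy term, which is minus the temperature times the change in entropy. 28.3 kcal/mol in electronic energy, 27.9 kcal/mol in free energy: a correction of -0.4 kcal/mol. In the 177 reactions counted for this class the median correction is -0.6 kcal/mol, four in five from -1.4 kcal/mol to +0.5 kcal/mol; here it lies inside that range. For a further reaction of the class: its electronic barrier less 0.6 kcal/mol, margin 1.1 kcal/mol: enough in at least four of five counted reactions. Here: 28.3 kcal/mol less 0.6 kcal/mol leaves 27.7 kcal/mol, against 27.9 kcal/mol computed: 0.2 kcal/mol apart, inside the margin.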